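`C/[N:5]=[CH:9]\[C@@:7](C)(O)[NH2:6]`

The ring in which the bonds of this step change consists of four reacting atoms at the saddle point, N5, C9, N6 and C7, and the reaction as drawn is `C/[N:5]=[CH:9]\[C@@:7](C)(O)[NH2:6]>>C[N:5]1[C@H:9]([NH2:6])[C@:7]1(C)O`. In this step two carbon-nitrogen bonds form, a carbon-nitrogen bond breaks and a carbon-nitrogen double bond becomes a single bond; the steps of its class, steps that start from one molecule, taken from a public data set and computed anew, all share this pattern of bonds between the same elements. In the steps of one class the same bonds change and the same ones share an atom; the members have at most 10 non-hydrogen atoms. The reactant is an open-chain imine. N5 carries a methyl group and is doubly bonded to C9. C9 carries one hydrogen and a single bond to C7. C7 is a stereocentre with four different substituents: a methyl group, a hydroxyl group, the amino group at N6, and C9. Of the four ring atoms named above, N6 alone has just one non-hydrogen neighbour, C7. In the step, C7-N6 breaks and N6-C9 forms. C7-N5 forms as well, and C9-N5 drops to a single bond. What is new in the product, `C[N:5]1[C@H:9]([NH2:6])[C@:7]1(C)O`, is a three-membered ring of N5, C9 and C7, an aziridine. N5 now bears the methyl group and two ring bonds. C9, a new stereocentre, bears a hydrogen and the amino group, and C7 bears the methyl and hydroxyl groups. The two barriers told here count from the minimum at the reactant end of the path; in this class one molecule passes through the saddle point; all at B3LYP-D3(BJ)/def2-SVP in the gas phase, the geometries and harmonic frequencies too. The zero-point energy is the vibrational energy left at absolute zero; the saddle point's share less the starting point's is added to the electronic barrier. A correction of -2.7 kcal/mol leads from this step's barrier of 66.2 kcal/mol in electronic energy to 63.5 kcal/mol with zero-point energy. Counted over 97 of the class's steps, the correction has a median of -1.9 kcal/mol; the middle four fifths reach from -3.4 kcal/mol to -1.0 kcal/mol; the step told here lies inside that range. On a further step of the class take 1.9 kcal/mol off the electronic barrier and keep a margin of 1.5 kcal/mol: that held in at least four of five counted steps. The rule's answer for this step is 64.3 kcal/mol, the calculated barrier 63.5 kcal/mol; they part by 0.8 kcal/mol: inside the margin.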